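The bonds change in the ring on the left of this reaction: `O=[C:5]1[O:4][CH:8](O)[CH2:6]1>>O[CH:8]=[O:4].O=[C:5]=[CH2:6]`. The class of this step gathers steps that start from one molecule, drawn from two public data sets and recomputed at one level, in each of which, as here, a carbon-carbon bond breaks, a carbon-oxygen bond breaks, a carbon-carbon single bond becomes a double bond and a carbon-oxygen single bond becomes a double bond. Of a structure only the changing bonds, and which of them have an atom in common, decide on membership; 9 non-hydrogen atoms is the largest member's size. The reactant `O=[C:5]1[CH2:6][CH:8](O)[O:4]1` is a four-membered cyclic ester, a beta-lactone, whose ring holds three carbons and one oxygen and carries a hydroxyl group. Ring oxygen O4 joins the carbonyl carbon C5 to C8, and the methylene carbon C6 joins C8 back to C5. C5 bears the carbonyl oxygen outside the ring. C8 bears one hydrogen and the hydroxyl group, which puts two oxygens on that carbon, O4 and the hydroxyl oxygen. C6 bears two hydrogens. Two ring bonds break, C8-C6 and C5-O4, and these two share no atom. C6-C5 rises to a double bond. C8-O4 rises to a double bond. The one molecule becomes two. Formic acid `[O:4]=[CH:8]O` has O4 as the carbonyl oxygen of C8, beside its hydroxyl group and its hydrogen. Ketene `[CH2:6]=[C:5]=O` has C5 doubly bonded to both C6 and its oxygen, with C6 as a methylene end. The two barriers are taken from the minimum at the reactant end of the path; one level serves throughout, B3LYP-D3(BJ)/def2-SVP, for geometries and harmonic frequencies too; free energies are for an ideal gas at 1 atm, 298.15 K; in this class one molecule passes through the saddle point. A Gibbs free energy of activation adds to the electronic barrier the changes in zero-point energy, thermal enthalpy and, times minus the temperature, entropy. This step has an electronic barrier of 40.2 kcal/mol; in free energy it stands at 37.6 kcal/mol: a correction of -2.6 kcal/mol. A lone molecule gives up neither its translation nor much of its rotation on the way up, so the entropy term stays small: -0.4 kcal/mol. The class is counted over 90 steps: their median correction is -3.5 kcal/mol, and four in five of them fall between -4.6 kcal/mol and -2.7 kcal/mol; the step told here lies over that range. An estimate for a further step of the class: its electronic barrier with 3.5 kcal/mol taken off, give or take 1.1 kcal/mol; at least four counted steps in five bear that out. Checked on this step itself: 36.7 kcal/mol from the rule, 37.6 kcal/mol from the calculation, a distance of 0.9 kcal/mol, inside the margin; the margin is the greater distance from the median to an end of the range, so a step past the end nearer the median may still fall inside it.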